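`[OH+]=C([C:5](C(F)(F)F)=[CH2:7])/[CH:9]=[CH:6]/C(F)(F)F`

Start with what you can read off the drawing: one trifluoromethyl group sits on C5, a second sits on C6, C7 is a methylene end, and C9 bears one hydrogen: `[OH+]=C([C:5](C(F)(F)F)=[CH2:7])/[CH:9]=[CH:6]/C(F)(F)F>>OC1=[CH:9][C@H:6](C(F)(F)F)[CH2:7][C+:5]1C(F)(F)F`. The step drawn here, read from left to right, is a Nazarov cyclisation.

What is the reactant? It is a ketone protonated on oxygen, so the formal positive charge stands on that oxygen, and the carbonyl carbon, which carries no label, holds two alkenyl arms. What sits on each arm? On one arm, C5 is bonded to the carbonyl carbon and holds its trifluoromethyl group, and a double bond joins it to C7. On the other arm, C9 is bonded to the carbonyl carbon, and a double bond joins it to C6, which holds a hydrogen and the second trifluoromethyl group. That double bond is drawn trans.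

Which bonds change? The two end carbons of the arms are joined: C7-C6 forms. C7-C5 drops to a single bond, and C9-C6 drops to a single bond.

And what do you get? The product `OC1=[CH:9][C@H:6](C(F)(F)F)[CH2:7][C+:5]1C(F)(F)F` holds a five-membered ring. Its members are the former carbonyl carbon, C9, C6, C7 and C5. The formal positive charge now stands on C5, which still bears its trifluoromethyl group. The former carbonyl carbon bears a neutral hydroxyl group and has a new double bond to C9. C6 is now a stereocentre, and C7 is a ring methylene.

Both barriers are electronic energies in the gas phase, counted from the reactant at its lowest located minimum, on geometries from B3LYP-D3(BJ)/def2-SVP. This step's barrier is 23.6 kcal/mol at M06-2X/def2-TZVP and 22.9 kcal/mol at ωB97M-V/def2-TZVP: it moves by -0.7 kcal/mol. The 130 steps of its class computed alike show -0.7 kcal/mol in the median for that change, eight of ten between -1.4 kcal/mol and -0.2 kcal/mol: this step lies inside that span. The barrier at M06-2X/def2-TZVP with the class's median added came within 0.7 kcal/mol of the barrier at ωB97M-V/def2-TZVP in eight of ten or more of these steps: allow for as much on a next step of the class. For this step the sum is 22.9 kcal/mol and the barrier at ωB97M-V/def2-TZVP 22.9 kcal/mol: 0.0 kcal/mol apart, within the allowance; with nothing added the two barriers lie 0.7 kcal/mol apart; this step is one of the 130 steps counted.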